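`Cl/[CH:6]=[CH:8]/[CH:9]=[CH2:7].CNC(=O)[CH:4]=[CH2:3]`

What happens to the barrier of this ring closure when I swap the group on C4 and touch nothing else? I start with the methylcarbamoyl member: `Cl/[CH:6]=[CH:8]/[CH:9]=[CH2:7].CNC(=O)[CH:4]=[CH2:3]>>CNC(=O)[C@H:4]1[C@H:6](Cl)[CH:8]=[CH:9][CH2:7][CH2:3]1`. The diene is `[CH2:7]=[CH:9]/[CH:8]=[CH:6]/Cl`, with chlorine on C6. Its partner is `[CH2:3]=[CH:4]C(=O)NC`, with the methylcarbamoyl group on C4. In the formyl member the partner is `C=CC=O`, with the formyl group on that same carbon. Everything else stays put.

Now I read the bonds off the drawings. Two bonds form. C7-C3 joins the two methylene ends, and C6-C4 joins the chlorine-bearing carbon to the carbon with the group. C9-C8 rises to a double bond. C7-C9, C8-C6 and C3-C4 each drop to a single bond. A ring of six atoms closes. That settles the position: the varied group stands directly on C4, an atom that gains a bond.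

Three questions are open. How high is each barrier? What does each transition state look like? Where does each step end?

I take the barrier now. For the energies, energies are given in electronic energy at ωB97M-V/def2-TZVP//B3LYP-D3(BJ)/def2-SVP in the gas phase, unless something else is named, and a barrier is counted from the separated molecules. In the calculation, going from the formyl member to the methylcarbamoyl member lowers the barrier in electronic energy above the separated molecules at ωB97M-V/def2-TZVP//B3LYP-D3(BJ)/def2-SVP in the gas phase by 1.7 kcal/mol, from 17.2 kcal/mol to 15.5 kcal/mol.

Next come the transition states, and I need a convention for them: the bond orders are of Wiberg's kind, in the IAO basis and the charges are IAO charges, at B3LYP-D3(BJ)/def2-SVP. The swap sits on C4. I take C6-C4, then C7-C3, then the charges on the four carbons of those two bonds. The two members are about the same in the share of its change in bond order that C7-C3 has made, the share of its change in bond order that C6-C4 has made, the charge on C7, the charge on C6, the charge on C3 and the charge on C4, all at the transition state.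

Now the formyl member by itself. Which of its two new bonds has come further? At the transition state of the formyl member, C7-C3 is further along than C6-C4. And where on the path does the saddle point sit? The transition state is early in both members.

I move on to the end of the step, the closed ring with chlorine on C6 and the group on C4. The reaction energy in electronic energy between the separate, relaxed molecules of the two sides at ωB97M-V/def2-TZVP//B3LYP-D3(BJ)/def2-SVP in the gas phase for the methylcarbamoyl member, -48.9 kcal/mol, is lower than that for the formyl member, -45.8 kcal/mol.

One check remains, and I go back to the two barriers. The barrier in electronic energy above the separated molecules at B3LYP-D3(BJ)/def2-SVP in the gas phase for the methylcarbamoyl member, 8.0 kcal/mol, is lower than that for the formyl member, 9.4 kcal/mol.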